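A: Here is the step: `[CH2:7]=[CH:2]Cn1c(/c(=C\c2c(Cl)c(Cl)ccc2)[nH]c(=O)/c1=C\c1ccccc1OC)=O.[C:4](#[N+:1][O-:6])c1ccc(F)cc1>>[C:4]1([CH2:7][C@H:2](Cn2c(=O)/c(=C\c3c(Cl)c(Cl)ccc3)[nH]c(/c2=C\c2c(OC)cccc2)=O)[O:6][N:1]=1)c1ccc(F)cc1`. C7-C4 forms and C2-O6 forms. No drawn bond breaks. C7-C2 drops to a single bond, and C4-N1 drops to a double bond.

B: What sits on those atoms?

A: C7 is a bare methylene end. C2 carries one hydrogen and a methylene link to a ring nitrogen of the substrate. C4 bears an aryl ring with a fluorine para to it. N1 has a formal positive charge, and O6 has a formal negative charge. The rest of the substrate, with its two carbonyl groups and two aryl groups, holds no reacting atom.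

B: Give the step its name.

A: As drawn, the step is a cycloaddition of a nitrile oxide to a terminal alkene.

B: How far apart are the atoms of each new bond at the saddle point?

A: The saddle point shows 2.15 Å for C7-C4 and 2.25 Å for C2-O6 at the saddle. For comparison, the optimised structures give C7-C4 measuring 1.51 Å at the product end of the path and C2-O6 at 1.44 Å in the path's last minimum.

B: And how much bonding is there at the transition state?

A: Here the charges and the Wiberg bond orders are those of GFN2-xTB. The new bonds stand at a C7-C4 bond order of 0.27 at the saddle and a C2-O6 bond order of 0.20. The drawn multiple bonds carry a C7-C2 bond order of 1.68 and a C4-N1 bond order of 2.08. Beside them stands an N1-O6 bond order of 1.37.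

B: Which partner gives electrons?

A: The substrate has given up electron density at the saddle point, and the fluorophenyl nitrile oxide has taken up electron density at the transition state.

B: What is the barrier, and what does the whole step release or cost?

A: The neural network potential OrbMol v2 yielded both energies and geometries. The potential stands in for ωB97M-V with def2-TZVPD. Geometries and energies both carry a correction from a small network taught on like steps at the potential's target DFT level. Barriers count from the isolated molecules, as gas-phase electronic energy. The calculation gives a 10.4 kcal/mol barrier for this step. The overall balance comes out as a reaction energy of -51.8 kcal/mol between the isolated, relaxed molecules of the two sides. One starting conformer underlies the barrier.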